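Given `C[CH:4](C)[C:3](N)(ON)[OH:9]>>NO[C:3](N)=[O:9].C[CH2:4]C`, with C4-H9 to be made and H9-O9 and C4-C3 to be broken, what does the step do to its atoms, and how high is its barrier? The bonds that change in this step: a carbon-hydrogen bond forms, a carbon-carbon bond breaks, a hydrogen-oxygen bond breaks and a carbon-oxygen single bond becomes a double bond; the members of its class, steps that start from one molecule, drawn from two public data sets and recomputed here, share this pattern. Membership goes by the changing bonds and by which of them share an atom, not by what else the molecule bears; the largest member has 10 non-hydrogen atoms.

The reactant is a single open-chain molecule with no formal charge on any atom. Its centre is C3, a saturated carbon with four different neighbours: C4, O9, the nitrogen of an amino group and the oxygen of an aminooxy group. O9 is a hydroxy oxygen and carries H9. C4 is the middle carbon of an isopropyl group: it bears two methyl groups and one hydrogen of its own, and its fourth bond goes to C3. In this step H9 changes partner, from O9 to C4, and the C4-C3 bond breaks, which splits the one molecule into two. C3-O9 rises to a double bond. At the saddle point C4, C3, O9 and H9 form a ring of four atoms. New in the products are a carbonyl group at C3, which now bears the doubly bound O9 beside its amino and aminooxy groups, and a second hydrogen on C4, which has become the middle carbon of propane.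

Measured from the minimum at the reactant end of the path, the two barriers share one level, B3LYP-D3(BJ)/def2-SVP, which also gave geometries and harmonic frequencies; the gas counts as ideal, 1 atm, 298.15 K; in this class one molecule passes through the saddle point. Zero-point energy, thermal enthalpy and entropy all change on the way up; the first two changes, and minus the temperature times the third, make the electronic barrier a free energy of activation. In free energy the barrier of this step reads 63.1 kcal/mol, in electronic energy 69.0 kcal/mol: they differ by the correction, -5.9 kcal/mol. -1.1 kcal/mol is the entropy term by itself: translation and nearly all rotation of the single molecule carry through to the saddle point unchanged. The class is counted over 191 steps: their median correction is -5.2 kcal/mol, and four in five of them fall between -6.4 kcal/mol and -3.9 kcal/mol; the step told here lies inside that range. To estimate a further step of this class, take 5.2 kcal/mol off its electronic barrier and expect to be within 1.3 kcal/mol, as for at least four in five counted steps. Here: 63.8 kcal/mol with the median correction, 63.1 kcal/mol by the calculation: 0.7 kcal/mol apart, inside the margin.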